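In `CO[c:6]1[cH:4][cH:1]o[cH:5]1.C1CC([CH:8]=[O:2])C1>>CO[C:6]1=[CH:4][C@@H:1]2O[C@H:5]1[O:2][C@@H:8]2C1CCC1`, the methoxy group sits on C6, right beside C5, and C5 is one of the two ring carbons bonded to the furan oxygen. The other such carbon, C1, carries only a hydrogen and has C4 as its neighbour. On the aldehyde, C8 carries the cyclobutyl group and a hydrogen, and O2 is the carbonyl oxygen. Reading across the arrow, C1-C8 forms and C5-O2 forms, and the aldehyde ends up tied across the furan ring. C8-O2 drops to a single bond, as do C1-C4 and C6-C5, while C4-C6 rises to a double bond, and the methoxy group stays on that double bond in the product.

The step drawn here, read from left to right, is a hetero-Diels-Alder reaction of a diene with a heterodienophile.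

The saddle point and the minima on both sides were optimised at B3LYP-D3(BJ)/def2-SVP, and every other level here is a single point on those geometries. At that saddle point the reacting atoms form a ring of six atoms, and the transition state is endo. For anyone reading this as a synthetic chemist, a barrier is always a barrier at some level. How high is it at the level of the geometry? What does each other level give for these structures? And how far does each stand from the first value?

Energies are given in electronic energy at B3LYP-D3(BJ)/def2-SVP in the gas phase and a barrier is counted from the separated molecules, unless something else is named. The level of the geometry gives a barrier of 22.8 kcal/mol in electronic energy above the separated molecules at B3LYP-D3(BJ)/def2-SVP in the gas phase. The first single point yields a barrier of 29.9 kcal/mol in electronic energy above the separated molecules at B3LYP/def2-SVP//B3LYP-D3(BJ)/def2-SVP in the gas phase. A second family of levels opens with a barrier of 18.9 kcal/mol in electronic energy above the separated molecules at PBE0-D3(BJ)/def2-SVP//B3LYP-D3(BJ)/def2-SVP in the gas phase. Its other basis set yields a barrier of 21.2 kcal/mol in electronic energy above the separated molecules at PBE0-D3(BJ)/def2-TZVP//B3LYP-D3(BJ)/def2-SVP in the gas phase. A third family opens with a barrier of 23.8 kcal/mol in electronic energy above the separated molecules at ωB97X-D/def2-SVP//B3LYP-D3(BJ)/def2-SVP in the gas phase. Its other basis set yields a barrier of 25.4 kcal/mol in electronic energy above the separated molecules at ωB97X-D/6-311+G(d,p)//B3LYP-D3(BJ)/def2-SVP in the gas phase.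

Now the two ends of the step, product against starting materials, in the same order of levels. The level of the geometry gives a reaction energy that comes to -0.4 kcal/mol in electronic energy between the separate, relaxed molecules of the two sides at B3LYP-D3(BJ)/def2-SVP in the gas phase. The first single point yields a reaction energy that comes to 7.8 kcal/mol in electronic energy between the separate, relaxed molecules of the two sides at B3LYP/def2-SVP//B3LYP-D3(BJ)/def2-SVP in the gas phase. The second family has a reaction energy that comes to -8.5 kcal/mol in electronic energy between the separate, relaxed molecules of the two sides at PBE0-D3(BJ)/def2-SVP//B3LYP-D3(BJ)/def2-SVP in the gas phase, and then a reaction energy that comes to -4.9 kcal/mol in electronic energy between the separate, relaxed molecules of the two sides at PBE0-D3(BJ)/def2-TZVP//B3LYP-D3(BJ)/def2-SVP in the gas phase. The third family has a reaction energy that comes to -5.1 kcal/mol in electronic energy between the separate, relaxed molecules of the two sides at ωB97X-D/def2-SVP//B3LYP-D3(BJ)/def2-SVP in the gas phase, and then a reaction energy that comes to -2.0 kcal/mol in electronic energy between the separate, relaxed molecules of the two sides at ωB97X-D/6-311+G(d,p)//B3LYP-D3(BJ)/def2-SVP in the gas phase.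

Back to the barrier: how far does each single point stand from the level of the geometry? In electronic energy in the gas phase, the change from B3LYP-D3(BJ)/def2-SVP to B3LYP/def2-SVP//B3LYP-D3(BJ)/def2-SVP raises the barrier, counted from the separated molecules, by 7.1 kcal/mol. For the second family, in electronic energy in the gas phase, the change from B3LYP-D3(BJ)/def2-SVP to PBE0-D3(BJ)/def2-SVP//B3LYP-D3(BJ)/def2-SVP lowers the barrier, counted from the separated molecules, by 3.9 kcal/mol. With its other basis set, in electronic energy in the gas phase, the change from B3LYP-D3(BJ)/def2-SVP to PBE0-D3(BJ)/def2-TZVP//B3LYP-D3(BJ)/def2-SVP lowers the barrier, counted from the separated molecules, by 1.6 kcal/mol. For the third family, in electronic energy in the gas phase, the change from B3LYP-D3(BJ)/def2-SVP to ωB97X-D/def2-SVP//B3LYP-D3(BJ)/def2-SVP moves the barrier, counted from the separated molecules, by 1.0 kcal/mol: the two values count as about the same. With its other basis set, in electronic energy in the gas phase, the change from B3LYP-D3(BJ)/def2-SVP to ωB97X-D/6-311+G(d,p)//B3LYP-D3(BJ)/def2-SVP raises the barrier, counted from the separated molecules, by 2.6 kcal/mol.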